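The groups at the reacting atoms can be read straight from the drawing of the step: `COC[CH2:8][OH:9].C[C:2](C(F)(F)F)=[O:3]>>COC[CH:8]=[O:9].C[C@H:2](C(F)(F)F)[OH:3]`. As drawn, from left to right, this step is an uncatalysed transfer of two hydrogens from an alcohol to a carbonyl group. The alcohol `COC[CH2:8][OH:9]` carries its hydroxyl group on C8, with O9 bonded to C8 and to H9. C8 also bears H8, a further hydrogen that no bond change touches, and a methylene carbon. That methylene carbon is bonded to the oxygen of a methoxy group, and this ether oxygen lies two bonds from C8. The ketone `C[C:2](=[O:3])C(F)(F)F` has its carbonyl group between C2 and O3. C2 bears a methyl group and a trifluoromethyl group, and the three fluorine atoms stand on the carbon directly attached to C2. As drawn, neither C2 nor O3 carries a hydrogen on the left of the arrow.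

Across the step, H8 passes from C8 to C2, and H9 passes from O9 to O3. H8-C2 and H9-O3 form; H8-C8 and O9-H9 break. C8-O9 rises to a double bond, and C2-O3 drops to a single bond. The methoxy group and the trifluoromethyl group stand outside the list of changing bonds. One product is the aldehyde `COC[CH:8]=[O:9]`, in which C8 now bears O9 by a double bond and keeps one hydrogen. The other is the secondary alcohol `C[C@@H:2]([OH:3])C(F)(F)F`, in which C2 now bears the former H8 and a hydroxyl group made up of O3 and the former H9, and the drawing gives C2 a defined configuration.

The geometries come from B3LYP-D3(BJ)/def2-SVP; the barriers, electronic energies in the gas phase, count from the separated molecules. At M06-2X/def2-TZVP this step's barrier is 29.0 kcal/mol, at ωB97M-V/def2-TZVP 30.1 kcal/mol: a move by +1.1 kcal/mol. In its class, 92 steps computed alike, the same change comes to +1.3 kcal/mol in the median and to between +0.9 kcal/mol and +1.6 kcal/mol in eight of ten: this step lies inside that span. The barrier at M06-2X/def2-TZVP with the class's median added came within 0.4 kcal/mol of the barrier at ωB97M-V/def2-TZVP in eight of ten or more of these steps: allow for as much on a next step of the class. For this step the sum is 30.3 kcal/mol and the barrier at ωB97M-V/def2-TZVP 30.1 kcal/mol: 0.2 kcal/mol apart, within the allowance; without the median added the miss is 1.1 kcal/mol; this step is itself among the 92 steps counted.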